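In the sulfide `COCC[S:6]C`, S6 carries a methyl group and a methoxyethyl chain. In the partner `CO[CH2:5][Br:3]`, C5 is a methylene carbon that bears Br3 on one side and the oxygen of a methoxy group on the other. Both partners are neutral as drawn. The step as drawn is `COCC[S:6]C.CO[CH2:5][Br:3]>>COCC[S@+:6](C)[CH2:5]OC.[Br-:3]`. S6-C5 forms and C5-Br3 breaks. S6 then carries three carbon groups and a positive charge, and Br3 stands alone as bromide. As drawn, from left to right, this step is a bimolecular alkylation of a sulfide by an alkyl halide to a sulfonium salt.

The forecaster reasoned that the oxygen on C5 would help carry positive charge there and make C5-Br3 unusually willing to stretch. It expected C5-Br3 to change before S6-C5, with the departure of bromide running ahead of the attack of sulfur. The forecaster argued that charge separation from neutral partners should keep the step from running strongly downhill, so the transition state should not be early. The oxygen on C5 should keep it from being late as well, and that would leave it central. The forecaster reasoned that a separate cation at C5 would be too unstable to exist as a minimum with the sulfide already in the complex. The path should therefore run in one stage over a single saddle, with no intermediate. The forecaster judged the barrier from three features: a soft sulfur, a carbon activated by oxygen and a good bromide leaving group.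

Now the calculation. What follows is electronic energy at B3LYP-D3(BJ)/ma-def2-SVP (with p functions on hydrogen) in a conductor-like polarizable continuum model of acetonitrile wherever nothing else is named, with each barrier counted from the complex of the two partners; the geometries were optimised in that medium too. Charges are IAO charges and bond orders are Wiberg bond orders in the IAO basis. For the bonds at C5, at 24% of the stretch of the path in which the bonds change the electronic energy at B3LYP-D3(BJ)/ma-def2-SVP (with p functions on hydrogen) in a conductor-like polarizable continuum model of acetonitrile is 4.1 kcal/mol above the complex of the two partners, with S6-C5 at 3.01 Å (bond order 0.08), C5-Br3 at 2.46 Å (0.52).

Where does the transition state lie? The transition state comes at 50% of the stretch of the path in which the bonds change. On its position, the blind forecast that the transition state would be central holds: judged by how far the bond changes have come at the transition state, 49% on average (under 40% early, over 60% late), the transition state is central; the per cent of the stretch says where it lies on the way, which is another measure. The saddle carries a barrier of 9.4 kcal/mol in electronic energy above the complex of the two partners at ωB97M-V/def2-TZVP//B3LYP-D3(BJ)/ma-def2-SVP (with p functions on hydrogen) in a conductor-like polarizable continuum model of acetonitrile. Beside it stands a barrier of 5.5 kcal/mol in electronic energy above the complex of the two partners at B3LYP-D3(BJ)/ma-def2-SVP (with p functions on hydrogen) in a conductor-like polarizable continuum model of acetonitrile. The blind forecast of 12.0 kcal/mol for the barrier in electronic energy above the complex of the two partners at B3LYP-D3(BJ)/ma-def2-SVP (with p functions on hydrogen) in a conductor-like polarizable continuum model of acetonitrile lies 6.5 kcal/mol over the calculated value.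

Do S6-C5 and C5-Br3 change together or one after the other? The blind forecast that C5-Br3 would change before S6-C5 along the path holds: along the path C5-Br3 changes before S6-C5. C5-Br3 is half changed at 33% of the stretch of the path in which the bonds change, and S6-C5 is half changed at 68% of that stretch. At the transition state, S6-C5 is less advanced than C5-Br3. As for the shape of the path, the blind forecast that the path would run in one stage holds: the path has a single stage.

At S6 and Br3, at 97% of the stretch of the path in which the bonds change the electronic energy at B3LYP-D3(BJ)/ma-def2-SVP (with p functions on hydrogen) in a conductor-like polarizable continuum model of acetonitrile is 0.0 kcal/mol above the complex of the two partners, with S6-C5 at 2.02 Å (bond order 0.78), C5-Br3 at 3.29 Å (0.03). The point at 97% of that stretch is not the path's end: its energy stands 5.5 kcal/mol above the minimum at the product end of the path. The path has a -5.5 kcal/mol reaction energy in electronic energy between the minima at the two ends of the path at B3LYP-D3(BJ)/ma-def2-SVP (with p functions on hydrogen) in a conductor-like polarizable continuum model of acetonitrile.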